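Let us start with what the drawing gives us: `C[C:6](=[CH2:2])[CH2:3][O:9][S@@:8](=O)C1CCC1>>C[C:6]([CH2:2][S:8](=O)(C1CCC1)=[O:9])=[CH2:3]`. On the left, S8 carries a cyclobutyl ring, a doubly bonded oxygen and O9. From O9 we walk to the methylene carbon C3, then on to C6, which bears a methyl group and a double bond to the methylene end C2. On the right, S8 holds two doubly bonded oxygens, the same ring and C2, and C6 has its double bond to C3.

The step drawn here, read from left to right, is a [2,3] rearrangement of an allyl sulfinate to an allyl sulfone.

We read the changes off the two drawings. C2-S8 forms and C3-O9 breaks. C6-C3 rises to a double bond, and C2-C6 drops to a single bond. What is open? Does S8 reach C2 while O9 still holds on to C3, or does the carbon-oxygen bond part beforehand and leave two fragments? If both bonds change in one event, which of them moves ahead? And where do the electrons of the breaking bond go?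

The path runs in one stage. At the saddle point, C2, C6, C3, O9 and S8 form a ring of five atoms. That saddle point carries a single imaginary frequency of 319i cm-1. What moves in this mode? C3-O9 makes up 83% of the stretching of the two forming and breaking bonds in the imaginary mode.

How long are the two bonds at this point? The optimised structure has 2.56 Å for C2-S8 and 2.09 Å for C3-O9 at the transition state. For scale, we set beside these a C3-O9 distance of 1.43 Å at the reactant end of the path and a C2-S8 distance of 1.84 Å at the product end of the path.

Now to how far each bond has come. For these measures, the charges are IAO charges and the bond orders are of Wiberg's kind, in the IAO basis, at B3LYP-D3(BJ)/def2-SVP. C2-S8 stands at 28% of its change in bond order at the transition state, and C3-O9 stands at 63% of its change in bond order. As for the sequence, along the path C2-S8 lags behind C3-O9. Where does the saddle point lie between the two ends? On average the two forming and breaking bonds stand at 46% of their change in bond order at the transition state, and the transition state is central.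

Next, the electrons of the breaking bond. On O9 we set a charge of -0.57 e on O9 at the reactant end of the path beside a charge of -0.76 e on O9 at the transition state. On S8 we set a charge of 1.21 e on S8 at the reactant end of the path beside a charge of 1.41 e on S8 at the transition state.

How high is this point, then, and where does the step end? For the energies, the level is ωB97M-V/def2-TZVP//B3LYP-D3(BJ)/def2-SVP in the gas phase, the energies are given in electronic energy and a barrier is counted from the minimum at the reactant end of the path, unless something else is named. The calculation places the saddle point at a 37.6 kcal/mol barrier in electronic energy above the minimum at the reactant end of the path at ωB97M-V/def2-TZVP//B3LYP-D3(BJ)/def2-SVP in the gas phase. At the far end of the step, we come to a reaction energy of -9.9 kcal/mol in electronic energy between the minima at the two ends of the path at ωB97M-V/def2-TZVP//B3LYP-D3(BJ)/def2-SVP in the gas phase.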